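The forecaster had the structures, the list of bonds that change, the level of calculation and the medium, and it had no number from the calculation itself. The reaction as drawn is `CCO[C:7]1=[CH:1][C@@H:6]2O[C@H:5]1[CH:4]=[CH:9]2>>CCO[C:7]#[CH:1].o1[cH:6][cH:9][cH:4][cH:5]1`. The step drawn here, read from left to right, is a retro-Diels-Alder loss of an alkyne from a 7-oxanorbornadiene to a furan.

The reactant `CCO[C:7]1=[CH:1][C@H:6]2[CH:9]=[CH:4][C@@H:5]1O2` is a bicyclic molecule whose oxygen bridge links C5 and C6. Two carbon bridges join the same pair of atoms: C4 and C9 form one, joined by a double bond, and C7 and C1 form the other, also joined by a double bond. The ethoxy group stands on C7, and C1 carries a hydrogen. C5 is bonded to C7 and C6 to C1, and these two single bonds are the ones that break. Once they are gone, C5, C4, C9, C6 and the oxygen make up the five-membered ring of the furan `c1ccoc1`, and C7 and C1 leave as the alkyne `C#COCC`.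

From these structures the forecaster reasoned that the loss of the bicyclic framework and the formation of the furan ring should pay for the two broken bonds. It judged that the step should be mildly uphill or close to thermoneutral in electronic energy. The forecaster concluded that the transition state would be central. The forecaster pictured the ethoxy group on C7 as the only feature that breaks the symmetry of the two bonds. It reasoned that C7 should be the carbon best able to carry partial positive charge. The forecaster expected the cleavage to be concerted but asynchronous, with C5-C7 running ahead as the longer bond and C6-C1 trailing as the shorter one. For the barrier, the forecaster argued that the ethoxy-bearing alkyne should neither polarize the step strongly nor lower the barrier greatly. It reasoned that the opening of the framework and the new furan ring should bring the barrier down from that of a simple fragmentation.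

The calculation takes up the same structures on these terms: the level is ωB97M-V/def2-TZVP//B3LYP-D3(BJ)/def2-SVP in the gas phase and the energies are given in electronic energy, unless something else is named; a barrier is counted from the reactant at its lowest located minimum. The path has a single stage, and the saddle point on it carries a single imaginary frequency of 546i cm-1. The step comes with a 23.3 kcal/mol reaction energy in electronic energy between the separate, relaxed molecules of the two sides at ωB97M-V/def2-TZVP//B3LYP-D3(BJ)/def2-SVP in the gas phase. At this level, the step is further uphill than the forecaster expected. Crossing that saddle point takes a barrier in electronic energy above the reactant at its lowest located minimum at ωB97M-V/def2-TZVP//B3LYP-D3(BJ)/def2-SVP in the gas phase that comes to 48.5 kcal/mol. The blind forecast of 31.0 kcal/mol for the barrier in electronic energy above the reactant at its lowest located minimum at ωB97M-V/def2-TZVP//B3LYP-D3(BJ)/def2-SVP in the gas phase came out 17.5 kcal/mol too low.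

The question then moves from energy to geometry, one breaking bond at a time. C6-C1 is the bond on the side of the hydrogen-bearing carbon C1. The optimised structures give C6-C1 measuring 1.55 Å at the reactant end of the path and C6-C1 measuring 2.28 Å at the transition state. The forecast of 2.12 Å for C6-C1 came out 0.16 Å too short. The other bond joins C5 to C7, the carbon that bears the ethoxy group. Here the path shows C5-C7 measuring 1.55 Å at the reactant end of the path and C5-C7 measuring 2.07 Å at the transition state. The forecast of 2.32 Å for C5-C7 came out 0.25 Å too long. Set side by side, C6-C1 at the transition state, 2.28 Å, is longer than C5-C7, 2.07 Å. A further view of the two bonds comes from the motion at the saddle point: of the stretching of the two breaking bonds in the imaginary mode, C6-C1 makes up 39%, and of the stretching of the two breaking bonds in the imaginary mode, C5-C7 makes up 61%.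

The remaining question is how far the bonds have come. For that question, by bond order is meant the Wiberg bond order in the IAO basis, by charge the IAO charge, at B3LYP-D3(BJ)/def2-SVP. The two breaking bonds appear as C6-C1 with a bond order of 0.34 at the transition state and C5-C7 with a bond order of 0.39. The carbon chain of the coming furan shows C6-C9 with a bond order of 1.34, C4-C5 with a bond order of 1.30 and C9-C4 with a bond order of 1.53. The departing alkyne unit has C7-C1 with a bond order of 2.33. In terms of progress, C6-C1 stands at 65% of its change in bond order, and C5-C7 stands at 58% of its change in bond order. On average the two breaking bonds stand at 62% of their change in bond order, with a synchronicity of 0.94 at the transition state. The blind forecast that the transition state would be central does not hold: this is a late transition state.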